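The bonds to be broken in `O=[S@@:8]1[CH2:7][C:1](Cl)=[CH:9][CH2:2][O:5]1>>O=[S:8]=[O:5].Cl[C:1](=[CH2:7])[CH:9]=[CH2:2]` are two, C7-S8 and C2-O5, and no bond has to be made between atoms that stand apart in the reactant. Read the reactant `O=[S@@:8]1[CH2:7][C:1](Cl)=[CH:9][CH2:2][O:5]1` round its ring. S8 carries a doubly bonded oxygen outside the ring and is joined to C7 and O5. C7 is a methylene joined to C1. C1 carries the chlorine and is doubly bonded to C9. C9 is joined to C2, another methylene, and C2 is bonded to O5, which is bonded to S8. That makes a six-membered ring with one carbon-carbon double bond in it.

Cutting C7-S8 and C2-O5 takes this ring apart into two fragments. S8 and O5 leave with the oxygen from outside the ring as sulfur dioxide, `O=[S:8]=[O:5]`. The four carbons stay linked as the chain C7, C1, C9, C2 and leave as `C=CC(=C)Cl`. The carbon-chlorine bond is drawn on both sides of the reaction. S8 is drawn with a defined configuration, and sulfur dioxide has no such centre.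

The drawn products also say where the electrons go. C7-C1 rises to a double bond, C9-C2 rises to a double bond and O5-S8 rises to a double bond, while C1-C9 drops to a single bond. Three electron pairs are reassigned: the two of the broken bonds and the one of the double bond in the ring. All six bond changes belong to the same step, and at its saddle point the reacting atoms form a ring of six atoms, of endo shape. What does this step cost?

No structure was relaxed in a solvent: each number there rests on single points at the gas-phase geometries and is set against the gas phase; energies are electronic, at B3LYP-D3(BJ)/def2-SVP, the barrier counted from the minimum at the reactant end of the path; 0.5 kcal/mol or less counts as about the same. For this fragmentation the calculation finds a barrier of 21.3 kcal/mol in the gas phase. With the conductor-like model, acetonitrile lowers the barrier by 0.7 kcal/mol; toluene lowers it by 0.3 kcal/mol: the second counts as about the same as in the gas phase. With SMD, acetonitrile lowers the barrier by 0.4 kcal/mol; toluene raises it by 0.1 kcal/mol: both count as about the same as in the gas phase. Which of the two continuum models is used, the conductor-like one or SMD, moves the barrier by no more than 0.5 kcal/mol for either solvent. Charges are IAO charges. The labelled atoms are, as drawn, the ring sulfur S8, the ring oxygen O5 and the ring carbons C1, C2, C7 and C9, and at them C7-S8 and C2-O5 break, C7-C1, C9-C2 and O5-S8 rise to double bonds, and C1-C9 drops to a single bond. Signs aside, the labelled atoms bear 0.24 e more charge at the transition state than at the reactant end of the path. Take 100 steps computed alike whose labelled atoms bear over 0.10 e more charge, signs aside, at the transition state: acetonitrile in the conductor-like model lowers the barrier in 64 of them, leaves it about the same in 21 and raises it in 15; this step is among the 64 with the lower barrier; in SMD acetonitrile leaves this step's barrier about the same.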